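In `CCCc1ccc(/[N:1]=[CH:9]/[C:6](C)=[N+:3]=[N-:2])cc1>>CCCc1ccc(-[n:1]2[cH:9][c:6](C)[n:3][n:2]2)cc1`, the one bond that has to be made is N1-N2, and no bond has to be broken outright. The remaining changes are changes of order along the chain that closes: N1-C9 and C6-N3 drop to single bonds and C9-C6 rises to a double bond. N3-N2 joins the two nitrogens of the diazo unit in the reactant and stays in the ring of the product. Reading the reactant along its chain, the para-propylphenyl group stands on N1, N1 is double-bonded to C9, C9 carries one hydrogen and is joined to C6, and C6 carries a methyl group and the diazo unit, with N3 as its inner nitrogen and N2 as its terminal one. As drawn, N3 bears the formal positive charge and N2 the formal negative one. The two ends of this five-atom chain are N1 and N2, so joining them closes a ring. The product has a five-membered ring of N1, C9, C6, N3 and N2, a triazole with three nitrogens in a row, the aryl group on N1, the hydrogen on C9 and the methyl group on C6. The formal charges of the diazo unit are gone from the product as drawn. No hydrogen moves and no atom leaves: both nitrogens of the diazo unit end up in the ring, so reactant and product are isomers. No bond of the propyl group or of the aryl ring changes. How high is the climb from the open chain to the saddle point of this closure?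

No structure was relaxed in a solvent: each number there rests on single points at the gas-phase geometries and is set against the gas phase; energies are electronic, at B3LYP-D3(BJ)/def2-SVP, the barrier counted from the minimum at the reactant end of the path; 0.5 kcal/mol or less counts as about the same. The calculation gives this step a barrier of 6.6 kcal/mol in the gas phase. For acetonitrile, the conductor-like model raises the barrier by 0.7 kcal/mol; SMD raises it by 0.1 kcal/mol: the second counts as about the same as in the gas phase. For toluene, the conductor-like model raises the barrier by 0.4 kcal/mol; SMD lowers it by 0.3 kcal/mol: both count as about the same as in the gas phase. In the conductor-like model the barrier comes out about the same in acetonitrile and in toluene: 0.3 kcal/mol apart. Charges are IAO charges. The labelled atoms are, as drawn, N1 and C9 of the imine unit, the diazo carbon C6, and N3 and N2 of the diazo unit; at them N1-N2 forms, and N1-C9, C9-C6, C6-N3 and N3-N2 change their bond orders. At the transition state the labelled atoms bear 0.23 e less charge, signs aside, than at the reactant end of the path. In every 100 steps computed alike whose labelled atoms bear over 0.10 e less charge, signs aside, at the transition state, acetonitrile in the conductor-like model lowers the barrier in 31, raises it in 34 and leaves it about the same in 35: this step belongs to the 34 with the higher barrier; in SMD acetonitrile leaves this step's barrier about the same.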